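The bonds to be made are named by the labels in `Fc1c(F)c(F)c([N:7]=[N+:8]=[N-:1])c(F)c1F.N#C[C:9]#[C:3]C#N>>N#C[c:9]1[n:7](-c2c(F)c(F)c(F)c(F)c2F)[n:8][n:1][c:3]1C#N`: N7-C9 and N1-C3. What has to be broken? The drawing shows no bond lost outright. N7 carries the pentafluorophenyl group, N1 is the terminal nitrogen of the azide, and N8 lies between them. C9 and C3 each carry a cyano group. The product holds a five-membered ring of N7, N8, N1, C3 and C9, and N8-N1 and C9-C3 remain as bonds of that ring.

The step drawn here, read from left to right, is a 1,3-dipolar cycloaddition of an azide to an alkyne.

What must be known before any barrier for this step means something? First, where the structures come from. The saddle point and the minima on both sides were optimised at B3LYP-D3(BJ)/def2-SVP, and each other level named below is a single point on those geometries. Call that the starting level. The setting, unless another is named: electronic energy, B3LYP-D3(BJ)/def2-SVP, the gas phase, with a barrier measured from the separated molecules.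

A sceptic now has three things to ask. How far does the barrier of this one saddle point shift from level to level? What are the barriers themselves? And what does the reaction energy come to at each level?

Take the levels by their names, one basis set after another, then the second functional. The first level to question differs from the starting one in basis set and in functional name. Here, going from B3LYP-D3(BJ)/def2-SVP to B3LYP/6-31G(d)//B3LYP-D3(BJ)/def2-SVP, in electronic energy in the gas phase, raises the barrier, counted from the separated molecules, by 6.2 kcal/mol. The next level keeps the basis set of the starting level, and in the calculation going from B3LYP-D3(BJ)/def2-SVP to B3LYP/def2-SVP//B3LYP-D3(BJ)/def2-SVP, in electronic energy in the gas phase, raises the barrier, counted from the separated molecules, by 7.5 kcal/mol. Then the basis set changes and the functional name is that of the starting level: going from B3LYP-D3(BJ)/def2-SVP to B3LYP-D3(BJ)/def2-TZVP//B3LYP-D3(BJ)/def2-SVP, in electronic energy in the gas phase, raises the barrier, counted from the separated molecules, by 3.0 kcal/mol. The second functional comes last, on that same basis set: going from B3LYP-D3(BJ)/def2-SVP to PBE0-D3(BJ)/def2-TZVP//B3LYP-D3(BJ)/def2-SVP, in electronic energy in the gas phase, raises the barrier, counted from the separated molecules, by 1.7 kcal/mol.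

A shift is a difference, and a paper prints a barrier. So what are the barriers themselves, with the starting level in front and the others in the same order? In the calculation, the barrier in electronic energy above the separated molecules in the gas phase, always with the saddle point and the minima on both sides as optimised at B3LYP-D3(BJ)/def2-SVP, comes to 12.9 kcal/mol at B3LYP-D3(BJ)/def2-SVP, 19.1 kcal/mol at B3LYP/6-31G(d), 20.4 kcal/mol at B3LYP/def2-SVP, 15.9 kcal/mol at B3LYP-D3(BJ)/def2-TZVP and 14.6 kcal/mol at PBE0-D3(BJ)/def2-TZVP.

Now the other end of the path. What separates the two sides of the drawing at each level? The starting level gives a -62.2 kcal/mol reaction energy in electronic energy between the separate, relaxed molecules of the two sides at B3LYP-D3(BJ)/def2-SVP in the gas phase. The first single-point level brings a -56.7 kcal/mol reaction energy in electronic energy between the separate, relaxed molecules of the two sides at B3LYP/6-31G(d)//B3LYP-D3(BJ)/def2-SVP in the gas phase. The next one yields a -54.9 kcal/mol reaction energy in electronic energy between the separate, relaxed molecules of the two sides at B3LYP/def2-SVP//B3LYP-D3(BJ)/def2-SVP in the gas phase. With the basis set changed and the functional name kept, the figure is a -56.2 kcal/mol reaction energy in electronic energy between the separate, relaxed molecules of the two sides at B3LYP-D3(BJ)/def2-TZVP//B3LYP-D3(BJ)/def2-SVP in the gas phase. The second functional closes the list with a -67.3 kcal/mol reaction energy in electronic energy between the separate, relaxed molecules of the two sides at PBE0-D3(BJ)/def2-TZVP//B3LYP-D3(BJ)/def2-SVP in the gas phase.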